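`Brc1ccc(-c2cc[n:3]cc2)cc1.[CH2:6]1[O:9][O:7]1`

Notes to self on what the barrier means here. N3 is the ring nitrogen of a pyridine; both of its ring neighbours carry only hydrogen, and a bromophenyl group sits on the ring carbon para to N3. O9 shares a three-membered ring with O7 and C6, and C6 is a bare methylene. The reaction as drawn: `Brc1ccc(-c2cc[n:3]cc2)cc1.[CH2:6]1[O:9][O:7]1>>Brc1ccc(-c2cc[n+:3]([O-:9])cc2)cc1.[CH2:6]=[O:7]`. As drawn, from left to right, this step is an oxidation of a pyridine at nitrogen to its N-oxide by a dioxirane. N3-O9 forms, O9-O7 and O9-C6 break, and O7-C6 rises to a double bond.

The forecaster reasoned that the lone pair on N3 would push electron density into the antibonding orbital of the peroxide. It judged that the barrier would depend on the nucleophilicity of N3 and the weakness of the peroxide. The bromophenyl group was expected to lower that nucleophilicity slightly. A pyridine should also be a weaker nucleophile than a tertiary alkylamine. The forecaster thought the unsubstituted dioxirane a very reactive oxidant, with no alkyl groups to shield its oxygen. For the reaction energy, the forecaster reasoned that a weak oxygen-oxygen bond would give way to a very strong carbon-oxygen double bond. It argued that the dative nitrogen-oxygen bond of the N-oxide would offset this only partly, mistaking that bond for a cost: forming it releases energy, and the offset comes from breaking O9-C6. The step should therefore run downhill.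

Now the barrier itself. The level is ωB97M-V/def2-TZVP//B3LYP-D3(BJ)/def2-SVP in the gas phase, the energies are given in electronic energy and a barrier is counted from the separated molecules, unless something else is named. The calculation gives a barrier of 20.9 kcal/mol above the separated molecules, in electronic energy at ωB97M-V/def2-TZVP//B3LYP-D3(BJ)/def2-SVP in the gas phase. The blind forecast of 13.0 kcal/mol for the barrier in electronic energy above the separated molecules at ωB97M-V/def2-TZVP//B3LYP-D3(BJ)/def2-SVP in the gas phase lies 7.9 kcal/mol under the calculated value.

On the level of theory, the barrier in electronic energy above the separated molecules in the gas phase, always with the saddle point and the minima on both sides as optimised at B3LYP-D3(BJ)/def2-SVP, comes to 10.1 kcal/mol at B3LYP-D3(BJ)/def2-SVP, 10.3 kcal/mol at B3LYP-D3(BJ)/6-31G(d), 19.2 kcal/mol at ωB97X-D/def2-SVP and 20.9 kcal/mol at ωB97M-V/def2-TZVP. Take the two shifts in turn. With B3LYP-D3(BJ)/def2-SVP as the reference, B3LYP-D3(BJ)/6-31G(d)//B3LYP-D3(BJ)/def2-SVP moves the barrier, counted from the separated molecules, by no more than 0.2 kcal/mol, in electronic energy in the gas phase: the two values count as about the same. Against the same reference, the picture with the other functional is this: with B3LYP-D3(BJ)/def2-SVP as the reference, ωB97X-D/def2-SVP//B3LYP-D3(BJ)/def2-SVP gives a barrier, counted from the separated molecules, that is 9.1 kcal/mol higher, in electronic energy in the gas phase.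

Continuum solvent comes last, two models for each of two solvents. To begin, the barrier, counted from the separated molecules, falls by 9.2 kcal/mol on the way from the gas phase into a conductor-like polarizable continuum model of acetonitrile, at B3LYP-D3(BJ)/def2-SVP, in electronic energy. Next, the barrier, counted from the separated molecules, falls by 7.0 kcal/mol on the way from the gas phase into the SMD (solvation model based on density) continuum model of acetonitrile, at B3LYP-D3(BJ)/def2-SVP, in electronic energy. Then the barrier, counted from the separated molecules, falls by 4.7 kcal/mol on the way from the gas phase into a conductor-like polarizable continuum model of toluene, at B3LYP-D3(BJ)/def2-SVP, in electronic energy. Finally, the barrier, counted from the separated molecules, falls by 3.8 kcal/mol on the way from the gas phase into the SMD (solvation model based on density) continuum model of toluene, at B3LYP-D3(BJ)/def2-SVP, in electronic energy.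

Where does the step lead? The calculation arrives at a -27.1 kcal/mol reaction energy between the separate, relaxed molecules of the two sides, in electronic energy at ωB97M-V/def2-TZVP//B3LYP-D3(BJ)/def2-SVP in the gas phase. As to the reaction energy, the blind forecast of -34.0 kcal/mol for the reaction energy in electronic energy between the separate, relaxed molecules of the two sides at ωB97M-V/def2-TZVP//B3LYP-D3(BJ)/def2-SVP in the gas phase lies 6.9 kcal/mol under the calculated value. The path yields a -29.8 kcal/mol reaction energy between the minima at the two ends of the path, in electronic energy at ωB97M-V/def2-TZVP//B3LYP-D3(BJ)/def2-SVP in the gas phase. The path also shows a -37.0 kcal/mol reaction energy between the minima at the two ends of the path, in electronic energy at B3LYP-D3(BJ)/def2-SVP in the gas phase.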